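`COC(=O)[C:1]#[N+:6][O-:5].COC(=O)[C:7]#[C:9]C(F)(F)F`

Which bonds have to be made, and which broken, among C1, N6, O5, C7 and C9 in `COC(=O)[C:1]#[N+:6][O-:5].COC(=O)[C:7]#[C:9]C(F)(F)F>>COC(=O)[c:1]1[n:6][o:5][c:7](C(=O)OC)[c:9]1C(F)(F)F`?

As drawn, from left to right, this step is a 1,3-dipolar cycloaddition of a nitrile oxide to an alkyne.

What are the two molecules on the left? The first is a nitrile oxide, a chain of C1, N6 and O5, with a triple bond between C1 and N6, a formal positive charge on N6 and a formal negative charge on O5. The second is an alkyne, with its triple bond between C7 and C9.

What sits at the reacting atoms? C1 carries a methyl ester group, attached through the carbonyl carbon. C7 carries a second methyl ester group, attached in the same way. C9 carries a trifluoromethyl group, and the two ends of the alkyne are therefore different as drawn.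

Which bonds are new on the product side? C1-C9 forms and joins the carbon of the nitrile oxide to the alkyne carbon with the trifluoromethyl group. O5-C7 forms and joins the oxygen of the nitrile oxide to the alkyne carbon with the ester group.

What is gone? As drawn, no pair of bonded atoms comes apart. The two triple bonds are gone, C1-N6 and C9-C7 each standing as a ring bond on the right, and the formal charges on N6 and O5 are gone as well.

What is the product? It is one neutral molecule with a five-membered ring of three carbons, one nitrogen and one oxygen, in the sequence C1, N6, O5, C7, C9.

Both levels are run on one set of geometries, from B3LYP-D3(BJ)/def2-SVP; a reaction energy is the difference between the separate, relaxed molecules of the two sides; electronic energies in the gas phase are used throughout.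

The reaction energy of this step is -84.4 kcal/mol at M06-2X/def2-TZVP, -88.6 kcal/mol at ωB97M-V/def2-TZVP: a shift of -4.2 kcal/mol.

Over 373 counted steps of this class, the median shift is -4.8 kcal/mol, with eight of ten between -5.6 kcal/mol and -4.0 kcal/mol; this step, one of those counted, lies inside that span.

For a further step in this class, the reaction energy at ωB97M-V/def2-TZVP is estimated as the one at M06-2X/def2-TZVP less 4.8 kcal/mol, with a margin of 0.8 kcal/mol, as far as that span reaches from the median; the margin tells how well the one level can stand in for the other in this class, not how accurate either is.

Applied to this step, the rule turns -84.4 kcal/mol into -89.2 kcal/mol (less 4.8 kcal/mol); the calculation at ωB97M-V/def2-TZVP has -88.6 kcal/mol, a gap of 0.6 kcal/mol, inside the margin; the rule aside, 4.2 kcal/mol separates the value at M06-2X/def2-TZVP from the value at ωB97M-V/def2-TZVP.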